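`C[C:9]1=[C:2](N)[C:5](=O)[CH2:3]C1`

Two sigma bonds carry this rearrangement: C3-C9 forms and C3-C5 breaks. In the starting ring `C[C:9]1=[C:2](N)[C:5](=O)[CH2:3]C1`, the methylene carbon C3 is attached to the carbonyl carbon C5, and C5 in turn is attached to C2, the carbon that bears the amino group. C2 is drawn with a double bond to C9, the carbon that bears the methyl group, and one further methylene group links C9 back to C3, which completes a ring of five carbon atoms. In `C[C:9]1([C:2](N)=[C:5]=O)C[CH2:3]1`, C3 has left C5 and is attached to C9. With the unlabelled methylene carbon, these two atoms now make a ring of three carbons. C2-C9 drops to a single bond, C5-C2 rises to a double bond, and C5 keeps its double bond to oxygen, so that C2, C5 and the oxygen atom form a cumulated chain outside the small ring. At the saddle point the reacting atoms C3, C5, C2 and C9 form a ring of four atoms, across which C3 migrates from one end to the other.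

The saddle point and the minima on either side of it were optimised at B3LYP-D3(BJ)/def2-SVP in the gas phase; each of the other levels treated below enters as a single point on those geometries. Two questions are open. How much does the barrier of this step move when the level is changed? And what part of the number belongs to the dispersion term? As a convention for what comes next, energies are given in electronic energy at B3LYP-D3(BJ)/def2-SVP in the gas phase, unless something else is named, and a barrier is counted from the minimum at the reactant end of the path.

The dispersion term is taken up at the start of the comparison: at B3LYP-D3(BJ)/def2-SVP, in electronic energy, the D3(BJ) dispersion term moves the barrier, counted from the minimum at the reactant end of the path, by 0.2 kcal/mol, which counts as about the same. The next level in the series is a different one in both its parts, and the calculation gives this result: in electronic energy in the gas phase, the change from B3LYP-D3(BJ)/def2-SVP to M06-2X/def2-TZVP//B3LYP-D3(BJ)/def2-SVP moves the barrier, counted from the minimum at the reactant end of the path, by 0.2 kcal/mol, which counts as about the same. For the remaining level of the series, in electronic energy in the gas phase, the change from B3LYP-D3(BJ)/def2-SVP to ωB97M-V/def2-TZVP//B3LYP-D3(BJ)/def2-SVP moves the barrier, counted from the minimum at the reactant end of the path, by 1.0 kcal/mol, which counts as about the same.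

With the shifts stated, the barriers themselves can be set side by side, and the calculation finds that on the geometries optimised at B3LYP-D3(BJ)/def2-SVP, the saddle point's and those of the minima on both sides, the barrier in electronic energy above the minimum at the reactant end of the path in the gas phase comes to 85.4 kcal/mol at B3LYP-D3(BJ)/def2-SVP, 85.2 kcal/mol at B3LYP/def2-SVP, 85.6 kcal/mol at M06-2X/def2-TZVP and 86.4 kcal/mol at ωB97M-V/def2-TZVP.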